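`C/[CH:8]=[CH:10]/C.C[C:3](=[O:1])[O:7][OH:2]>>C[C@@H:8]1[C@@H:10](C)[O:2]1.C[C:3]([OH:1])=[O:7]`

`CO/[CH:10]=[CH:8]/C.C[C:3](=[O:1])[O:7][OH:2]>>CO[C@H:10]1[C@H:8](C)[O:2]1.C[C:3]([OH:1])=[O:7]`

Read from left to right, both reactions drawn here are of one class: each is an epoxidation of an alkene by a peracid (the Prilezhaev reaction).

The two structures differ at one position: C10 bears a methyl group in the methyl member and a methoxy group, joined through its oxygen, in the methoxy member. That group stands directly on a reacting atom, for C10 is one of the two alkene carbons and gains a bond to oxygen. C8, the other alkene carbon, carries a methyl group in both members. The alkene is a butene in the methyl member and a methoxypropene in the methoxy member. The partner in both is peracetic acid, in which the carbonyl carbon C3 is double-bonded to O1 and singly bonded to O7; O7 is joined to the hydroxyl oxygen O2, which bears H2. In both reactions, C8-O2 and C10-O2 form, and C8-C10 drops to a single bond. O2-O7 breaks and O2-H2 breaks, while H2-O1 forms. C3-O1 drops to a single bond and O7-C3 rises to a double bond. The products are an epoxide and acetic acid. The epoxide is a three-membered ring of two carbons and one oxygen, and it keeps the substituents of the alkene.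

Electronic energy and the gas phase apply to every barrier here; no lower barrier is named where the two lie within 1.0 kcal/mol; one set of geometries, from B3LYP-D3(BJ)/def2-SVP, serves both levels; the two barriers have the same kind of zero: the separated molecules. At M06-2X/def2-TZVP the barrier is 25.4 kcal/mol for the methyl member and 22.8 kcal/mol for the methoxy member; the methoxy member's is the lower by 2.6 kcal/mol. At ωB97M-V/def2-TZVP, the methyl member has a barrier of 21.4 kcal/mol and the methoxy member one of 19.2 kcal/mol; between the two lies a gap of 2.2 kcal/mol, the methoxy member being the lower. From M06-2X/def2-TZVP to ωB97M-V/def2-TZVP the methyl member's barrier moves by -4.0 kcal/mol and the methoxy member's by -3.6 kcal/mol; the gap between the two, counted as the methoxy member's barrier less the methyl member's, changes from -2.6 kcal/mol to -2.2 kcal/mol, by 0.4 kcal/mol. Among 570 counted pairs that 412 reactions of the class form, by size, the median move is 4.1 kcal/mol for a barrier and 0.2 kcal/mol for a gap, and eight gaps of ten move by 0.5 kcal/mol or less; the order that is called at M06-2X/def2-TZVP, in 443 pairs, stands at ωB97M-V/def2-TZVP in 422, is turned round in none and is too close to call in 21; this pair is one of those counted. Where a further pair of the class comes in, the estimate of the gap at ωB97M-V/def2-TZVP is the gap at M06-2X/def2-TZVP, to within 0.5 kcal/mol in eight cases of ten; a single barrier is another matter: its median move, 4.1 kcal/mol, is at least twice the gap's, 0.2 kcal/mol; what is counted is what the change of level does to a pair's gap, not the error of either level. The gap of this pair moves by 0.4 kcal/mol, which lies within the 0.5 kcal/mol that covers eight cases of ten; the order of the two holds, with the methoxy member the lower at M06-2X/def2-TZVP as at ωB97M-V/def2-TZVP.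

How often such an estimate holds was counted on some computed cases of the class; for further cases it may hold less often.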